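The reactant end of the path holds two molecules with no bond between them, and the step as drawn is `C/[N:2]=[N+:4](\C)[N-:5]C1CCC1.Cl[C:9]#[CH:8]>>C[N:2]1[N:4](C)[N:5](C2CCC2)[CH:8]=[C:9]1Cl`.

As drawn, from left to right, this step is a 1,3-dipolar cycloaddition of an azimine to an alkyne.

In the azimine, three nitrogen atoms form a chain, with N2 and N5 at its two ends and N4 in the middle. N2 bears a methyl group and is drawn with a double bond to N4. N4 bears the second methyl group and a formal positive charge. N5 bears a formal negative charge and the cyclobutyl group. That group is a ring of four carbon atoms, and it takes no part in the bond changes as drawn. In the alkyne, C9 bears the chlorine and C8 bears the hydrogen, with a triple bond joining the two carbon atoms.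

Two bonds must form, N2-C9 and N5-C8, so a ring of five atoms closes, made up of N2, N4, N5, C8 and C9. In the drawn product, N2-N4 drops to a single bond and C9-C8 is drawn double. The formal charges are gone. Each methyl group stays on its nitrogen atom, the cyclobutyl group stays on N5, the chlorine stays on C9 and the hydrogen stays on C8.

The drawing leaves open where along the path the transition state lies and how high it stands, and both matters come up as the path is followed from this end.

Throughout, energies are given in electronic energy at B3LYP-D3(BJ)/def2-SVP in the gas phase, unless something else is named, and a barrier is counted from the complex of the two partners. Further, by bond order is meant the Wiberg bond order in the IAO basis.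

For the pairs N2 with C9 and N5 with C8, at 25% of the stretch of the path in which the bonds change the electronic energy at B3LYP-D3(BJ)/def2-SVP in the gas phase is 15.7 kcal/mol above the complex of the two partners, with N2-C9 at 2.30 Å (bond order 0.19), N5-C8 at 2.36 Å (0.17).

Where does the transition state lie? The transition state lies at 39% of the stretch of the path in which the bonds change. Judged by how far the bond changes have come, the transition state is early. The path has a single stage.

How high does the transition state stand? The calculation gives a barrier of 17.5 kcal/mol in electronic energy above the complex of the two partners at B3LYP-D3(BJ)/def2-SVP in the gas phase. Beside it stands a barrier of 20.4 kcal/mol in electronic energy above the complex of the two partners at ωB97M-V/def2-TZVP//B3LYP-D3(BJ)/def2-SVP in the gas phase.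

Then the same atoms come into view again, N2 with C9 and N5 with C8. For these pairs, at 99% of the stretch of the path in which the bonds change the electronic energy at B3LYP-D3(BJ)/def2-SVP in the gas phase is 35.8 kcal/mol below the complex of the two partners, with N2-C9 at 1.46 Å (bond order 1.05), N5-C8 at 1.57 Å (0.94). Here, at 99% of that stretch the path is not yet at its end: the energy there lies 11.6 kcal/mol above the minimum at the product end of the path. The computed step has a -47.4 kcal/mol reaction energy in electronic energy between the minima at the two ends of the path at B3LYP-D3(BJ)/def2-SVP in the gas phase.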